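`N#CC[C:4]1([C:3](=[O:1])[N-:9][Cl:6])CCC1`

Start with the anion on the left of the drawing. It carries a four-membered carbon ring. One ring carbon, C4, has no hydrogen and bears two side groups: a cyanomethyl group and the carbonyl carbon C3. C3 has O1 double-bonded to it and is single-bonded to N9. N9 bears the negative charge as drawn and also has the chlorine, Cl6, on it. That puts C4 one atom away from N9, with C3 between them.

The step as drawn is `N#CC[C:4]1([C:3](=[O:1])[N-:9][Cl:6])CCC1>>N#CC[C:4]1([N:9]=[C:3]=[O:1])CCC1.[Cl-:6]`. The step drawn here, read from left to right, is a Hofmann rearrangement of an N-haloamide anion to an isocyanate and a halide ion.

Reading across the arrow, C4 ends up bonded to N9 where it was bonded to C3, and Cl6 ends up as a free chloride ion. Three drawn bonds are at stake: C4-N9 forms, C4-C3 breaks and N9-Cl6 breaks. C3-N9 rises to a double bond, so C3 becomes the middle atom of the isocyanate, between N9 and O1. The four-membered ring is there on both sides of the arrow, and the cyano group is the same on both sides as well.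

For a chemist planning this step, the open points are where the energy peaks on the way, how high that peak stands, and in what sequence the bonds move.

Now to the path. Here the level is B3LYP-D3(BJ)/ma-def2-SVP (with p functions on hydrogen) in a conductor-like polarizable continuum model of water, energies are told in electronic energy and a barrier is measured from the minimum at the reactant end of the path, save where something else is named; the geometries were optimised in that medium too. By bond order is meant the Wiberg bond order in the IAO basis, by charge the IAO charge.

Keep an eye on three atom pairs as the path goes on: C4-N9, C4-C3 and N9-Cl6. 2% into the stretch of the path in which the bonds change, the electronic energy at B3LYP-D3(BJ)/ma-def2-SVP (with p functions on hydrogen) in a conductor-like polarizable continuum model of water stands at 5.3 kcal/mol above the minimum at the reactant end of the path; C4-N9 is 2.35 Å long (bond order 0.04), C4-C3 is 1.59 Å long (0.86), N9-Cl6 is 1.99 Å long (0.83).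

Where does the transition state lie? 36% of the stretch of the path in which the bonds change lies before the transition state. Judged by how far the bond changes have come at the transition state, 43% on average (under 40% early, over 60% late), the transition state is central; the per cent of the stretch says where it lies on the way, which is another measure.

The climb up to it comes out as a barrier of 15.6 kcal/mol in electronic energy above the minimum at the reactant end of the path at B3LYP-D3(BJ)/ma-def2-SVP (with p functions on hydrogen) in a conductor-like polarizable continuum model of water. Right beside that stands a barrier of 23.1 kcal/mol in electronic energy above the minimum at the reactant end of the path at ωB97M-V/def2-TZVP//B3LYP-D3(BJ)/ma-def2-SVP (with p functions on hydrogen) in a conductor-like polarizable continuum model of water.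

Do the bonds change together or one after the other? Along the path N9-Cl6 changes before C4-N9. Bond by bond along the stretch, N9-Cl6 reaches half of its change at 29% of the stretch of the path in which the bonds change, C4-C3 reaches half of its change at 41% of that stretch, and C4-N9 reaches half of its change at 56% of that stretch.

How do C4-N9 and C4-C3 stand against N9-Cl6 at the transition state? At the transition state, C4-N9 is less advanced than N9-Cl6, and at the transition state, C4-C3 is less advanced than N9-Cl6. Along the path the bonds change in one stage.

Now back to C4-N9, where the new bond is, and to C4-C3 and N9-Cl6. 99% into the stretch of the path in which the bonds change, the electronic energy at B3LYP-D3(BJ)/ma-def2-SVP (with p functions on hydrogen) in a conductor-like polarizable continuum model of water stands at 29.3 kcal/mol below the minimum at the reactant end of the path; C4-N9 is 1.50 Å long (bond order 0.88), C4-C3 is 2.16 Å long (0.05), N9-Cl6 is 3.08 Å long (0.01). The point at 99% of that stretch is not the path's end: its energy stands 18.9 kcal/mol above the minimum at the product end of the path. The calculation assigns the step a reaction energy of -48.2 kcal/mol in electronic energy between the minima at the two ends of the path at B3LYP-D3(BJ)/ma-def2-SVP (with p functions on hydrogen) in a conductor-like polarizable continuum model of water. This step's reaction energy is better taken from ωB97M-V/def2-TZVP, which on the same geometries gives -40.3 kcal/mol.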